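The step as drawn is `C/C(OC(C)(C)C)=[C:8]1\[CH2:5][C:4](=O)[O:2]1>>CC(OC(C)(C)C)=[C:8]=[CH2:5].O=[C:4]=[O:2]`. The four-membered ring holds C8, C5, C4 and O2. C4 carries the carbonyl oxygen and C5 is a methylene. C8 has a double bond out of the ring to a carbon bearing a methyl group and a tert-butoxy group. The step drawn here, read from left to right, is a loss of carbon dioxide from a 4-alkylidene beta-lactone to an allene. Bonds C5-C4 and O2-C8 break, while C5-C8 and C4-O2 each rise to a double bond.

What can a chemist guess from this drawing? The forecaster reasoned that C8 would grow electron-poor as O2-C8 stretched. It reasoned that the tert-butoxy oxygen would help to spread that deficit. The forecaster expected the carboxyl fragment to carry negative charge. It argued that this polar character should bring the climb below that of an unsubstituted beta-lactone. The forecaster judged that a four-centre cleavage with little help from its surroundings would need real activation. It assumed that the allene would be a costly product to make. For the overall energy, the forecaster reasoned that leaving the four-membered ring and making carbon dioxide would strongly favour the products. It thought that turning the enol ether double bond and the ring into an allene would give part of that back. The forecaster concluded that the energy change should be downhill.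

The level is ωB97M-V/def2-TZVP//B3LYP-D3(BJ)/def2-SVP in the gas phase and the energies are given in electronic energy, unless something else is named; a barrier is counted from the reactant at its lowest located minimum. The calculation finds a barrier of 53.5 kcal/mol in electronic energy above the reactant at its lowest located minimum at ωB97M-V/def2-TZVP//B3LYP-D3(BJ)/def2-SVP in the gas phase for this step. On the height of this climb, the blind forecast of 30.0 kcal/mol for the barrier in electronic energy above the reactant at its lowest located minimum at ωB97M-V/def2-TZVP//B3LYP-D3(BJ)/def2-SVP in the gas phase was 23.5 kcal/mol too low.

Changing the method is the next thing to try on the same saddle point. Keeping the structures of the saddle point and of the minima on both sides as B3LYP-D3(BJ)/def2-SVP gave them, the barrier in electronic energy above the reactant at its lowest located minimum in the gas phase is 48.4 kcal/mol at B3LYP-D3(BJ)/def2-SVP, 48.4 kcal/mol at B3LYP/6-31G(d), 47.7 kcal/mol at B3LYP-D3(BJ)/6-31G(d), 54.1 kcal/mol at PBE0-D3(BJ)/def2-SVP and 53.5 kcal/mol at ωB97M-V/def2-TZVP. In one comparison, set against B3LYP-D3(BJ)/def2-SVP, B3LYP/6-31G(d)//B3LYP-D3(BJ)/def2-SVP moves the barrier, counted from the reactant at its lowest located minimum, by 0.0 kcal/mol, which counts as about the same, both in electronic energy in the gas phase. In a second, set against B3LYP-D3(BJ)/def2-SVP, B3LYP-D3(BJ)/6-31G(d)//B3LYP-D3(BJ)/def2-SVP moves the barrier, counted from the reactant at its lowest located minimum, by 0.7 kcal/mol, which counts as about the same, both in electronic energy in the gas phase. For the third, set against B3LYP-D3(BJ)/def2-SVP, PBE0-D3(BJ)/def2-SVP//B3LYP-D3(BJ)/def2-SVP raises the barrier, counted from the reactant at its lowest located minimum, by 5.7 kcal/mol, both in electronic energy in the gas phase.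

That leaves the question of where the step leads. The path shows a reaction energy in electronic energy between the minima at the two ends of the path at ωB97M-V/def2-TZVP//B3LYP-D3(BJ)/def2-SVP in the gas phase that comes to -3.1 kcal/mol. The calculation also has a reaction energy in electronic energy between the minima at the two ends of the path at B3LYP-D3(BJ)/def2-SVP in the gas phase that comes to -4.0 kcal/mol. The products show a reaction energy in electronic energy between the separate, relaxed molecules of the two sides at ωB97M-V/def2-TZVP//B3LYP-D3(BJ)/def2-SVP in the gas phase that comes to -1.0 kcal/mol. The blind forecast of -12.0 kcal/mol for the reaction energy in electronic energy between the separate, relaxed molecules of the two sides at ωB97M-V/def2-TZVP//B3LYP-D3(BJ)/def2-SVP in the gas phase was 11.0 kcal/mol too low.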